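When chlorine passes from boron to the terminal alkyne carbon, how far has each bond come at the saddle point? The step as drawn: `c1ccc(CC[C:5]#[CH:8])cc1.C[B:7](C)[Cl:4]>>C[B:7](C)/[C:5](CCc1ccccc1)=[CH:8]\[Cl:4]`. As drawn, from left to right, this step is a haloboration of an alkyne, boron and the halogen adding to one side over four centres. Partner A is `[CH:8]#[C:5]CCc1ccccc1`, which bears C5 and C8, and partner B is `C[B:7](C)[Cl:4]`, which bears Cl4 and B7.

Reading the drawing: C5 is the internal alkyne carbon, carrying the two-methylene chain that ends in the phenyl ring, and C8 is the terminal carbon with its hydrogen. B7 holds two methyl groups and Cl4. On the right, B7 sits on C5 and Cl4 sits on C8. So two bonds form, C5-B7 and C8-Cl4, and one breaks, B7-Cl4, while C5-C8 is drawn triple on the left and double on the right.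

Electrons next: which pairing of filled and empty orbitals has the narrower gap? The gap from the HOMO of partner B to the LUMO of partner A at B3LYP-D3(BJ)/def2-SVP, 7.6 eV, is larger than the gap from the HOMO of partner A to the LUMO of partner B at B3LYP-D3(BJ)/def2-SVP, 6.0 eV.

Now the saddle point. The optimised structure has 1.72 Å for C5-B7 and 2.37 Å for C8-Cl4 and 2.03 Å for B7-Cl4 at the transition state. For progress, note that the bond orders are of Wiberg's kind, in the IAO basis and the charges are IAO charges, at B3LYP-D3(BJ)/def2-SVP. Does one of the new bonds run ahead of the other? At the transition state, C5-B7 is further along than C8-Cl4, and at the transition state, B7-Cl4 is less advanced than C5-B7.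

And does chlorine leave boron in pace with its arrival on carbon? Along the path B7-Cl4 and C8-Cl4 change together. Charge at the carbon end: the calculation has -0.23 e on C8 at the reactant end of the path and -0.02 e on C8 at the transition state. At the chlorine: -0.12 e on Cl4 at the reactant end of the path and -0.22 e on Cl4 at the transition state.

Where does the whole structure sit between the two ends of the path? The three forming and breaking bonds have made 44% of their change in bond order on average, and the saddle point is central. Along the path the bonds change in one stage.

How high is the pass? Unless the sentence names something else, read every energy as electronic energy at ωB97M-V/def2-TZVP on geometries from B3LYP-D3(BJ)/def2-SVP in the gas phase and every barrier as measured from the separated molecules. Here the climb comes to a barrier of 19.0 kcal/mol above the separated molecules, in electronic energy at ωB97M-V/def2-TZVP//B3LYP-D3(BJ)/def2-SVP in the gas phase. And where does the step end? It lands at a reaction energy of -12.2 kcal/mol between the separate, relaxed molecules of the two sides, in electronic energy at ωB97M-V/def2-TZVP//B3LYP-D3(BJ)/def2-SVP in the gas phase.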